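`N[C:4](=[CH2:8])/[CH:2]=[C:1](/O)[C:6](O)=[O:3]`

Six atoms carry every change in this step, and at the saddle point the reacting atoms form a ring of six. They are C8, C4, O3, C6, C1 and C2. Before any energy is quoted, what has to happen among them? The open chain is `N[C:4](=[CH2:8])/[CH:2]=[C:1](/O)[C:6](O)=[O:3]` and the bicyclic product is `N[C:4]12[O:3][C:6](O)=[C:1](O)[CH:2]1[CH2:8]2`. Two bonds are new: C2-C8 forms, and C4-O3 forms. The first closes a three-membered ring of C2, C4 and C8. The second ties the acid oxygen O3 to the carbon C4 that bears the amino group, and a five-membered ring closes through C6, C1 and C2. To pay for them, C4-C8 drops to a single bond, C6-O3 drops to a single bond, C1-C2 drops to a single bond, and C6-C1 rises to a double bond.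

How high is the saddle point, and where does the product lie against the chain? A number means nothing until its terms are fixed: what follows is electronic energy at B3LYP-D3(BJ)/def2-SVP in the gas phase wherever nothing else is named, with each barrier counted from the minimum at the reactant end of the path. On the geometry's own terms the calculation gives a barrier of 64.0 kcal/mol in electronic energy above the minimum at the reactant end of the path at B3LYP-D3(BJ)/def2-SVP in the gas phase. For the product it gives a reaction energy in electronic energy between the minima at the two ends of the path at B3LYP-D3(BJ)/def2-SVP in the gas phase that comes to 38.1 kcal/mol.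

How much of this belongs to the molecule and how much to the level? The structures are kept and the energy is taken again. Start with the nearest name. There the calculation gives a barrier of 64.2 kcal/mol in electronic energy above the minimum at the reactant end of the path at B3LYP/def2-SVP//B3LYP-D3(BJ)/def2-SVP in the gas phase, and going from B3LYP-D3(BJ)/def2-SVP to B3LYP/def2-SVP//B3LYP-D3(BJ)/def2-SVP, in electronic energy in the gas phase, moves the barrier, counted from the minimum at the reactant end of the path, by 0.1 kcal/mol, which counts as about the same. The product comes with a reaction energy in electronic energy between the minima at the two ends of the path at B3LYP/def2-SVP//B3LYP-D3(BJ)/def2-SVP in the gas phase that comes to 37.9 kcal/mol.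

What does the next level say? It yields a barrier of 61.3 kcal/mol in electronic energy above the minimum at the reactant end of the path at M06-2X/def2-TZVP//B3LYP-D3(BJ)/def2-SVP in the gas phase. By the calculation, going from B3LYP-D3(BJ)/def2-SVP to M06-2X/def2-TZVP//B3LYP-D3(BJ)/def2-SVP, in electronic energy in the gas phase, lowers the barrier, counted from the minimum at the reactant end of the path, by 2.7 kcal/mol. For the product it gives a reaction energy in electronic energy between the minima at the two ends of the path at M06-2X/def2-TZVP//B3LYP-D3(BJ)/def2-SVP in the gas phase that comes to 27.8 kcal/mol.

One level remains. The calculation gives a barrier of 60.2 kcal/mol in electronic energy above the minimum at the reactant end of the path at ωB97M-V/def2-TZVP//B3LYP-D3(BJ)/def2-SVP in the gas phase, alongside a reaction energy in electronic energy between the minima at the two ends of the path at ωB97M-V/def2-TZVP//B3LYP-D3(BJ)/def2-SVP in the gas phase that comes to 29.1 kcal/mol. Against the starting value, going from B3LYP-D3(BJ)/def2-SVP to ωB97M-V/def2-TZVP//B3LYP-D3(BJ)/def2-SVP, in electronic energy in the gas phase, lowers the barrier, counted from the minimum at the reactant end of the path, by 3.8 kcal/mol.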